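`N#Cc1cccc([C@H:1]2[CH:8]=[CH:3][CH2:6][C:2](=O)[O:5]2)c1>>N#Cc1cccc(/[CH:1]=[CH:8]\[CH:3]=[CH2:6])c1.O=[C:2]=[O:5]`

`O=[C:2]1[CH2:6][CH:3]=[CH:8][C@H:1](C2CCCC2)[O:5]1>>O=[C:2]=[O:5].C1CCC(/[CH:1]=[CH:8]\[CH:3]=[CH2:6])C1`

One class holds both reactions shown: taken from left to right as drawn, either one is a retro-hetero-Diels-Alder loss of carbon dioxide from a 3,6-dihydro-2-pyranone to a diene.

Same in both reactions, and worth fixing in my head: the left-hand side is one molecule with a six-membered ring. Going round the ring: C1, C8, C3, C6, C2, O5, then back to C1, with a carbonyl oxygen on C2 and a double bond between C3 and C8. The right-hand side is two molecules: carbon dioxide, built from C2, O5 and the carbonyl oxygen, and an open-chain diene running C1, C8, C3, C6.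

Two bonds break: C6-C2 and C1-O5. No new connection between atoms appears. The new features on the right are double bonds instead: C6-C3, C8-C1 and O5-C2 each rise to a double bond, and C3-C8 drops to a single bond.

The one change between the reactions is the group on C1: a 3-cyanophenyl group in the 3-cyanophenyl member, a cyclopentyl group in the cyclopentyl member. On the left-hand side that group sits directly on an atom whose bonds change, the ring carbon bonded to O5. On the right-hand side it is still on C1, now the end carbon of the diene, next to the new double bond to C8. Carbon dioxide carries no part of it.

What is compared throughout is the electronic reaction energy in the gas phase; lower means more negative or less positive, and a lower member is named only where the two differ by more than 1.0 kcal/mol; the structures of reactants and products were optimised once, at B3LYP-D3(BJ)/def2-SVP, and both levels use them; either member's reaction energy is a difference between the separate, relaxed molecules of the two sides: right-hand side less left-hand side.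

The 3-cyanophenyl member has a reaction energy of -0.9 kcal/mol at M06-2X/def2-TZVP, the cyclopentyl member one of 4.6 kcal/mol; the 3-cyanophenyl member's reaction energy is the lower of the two, by 5.5 kcal/mol.

The 3-cyanophenyl member's reaction energy at ωB97M-V/def2-TZVP amounts to 0.5 kcal/mol, the cyclopentyl member's to 4.9 kcal/mol, so that the 3-cyanophenyl member lies 4.4 kcal/mol lower.

On paper, the cyclopentyl member's reaction forwards and the 3-cyanophenyl member's backwards add up to an exchange, whose energy is the cyclopentyl member's reaction energy less the 3-cyanophenyl member's.

As the level changes, the 3-cyanophenyl member's reaction energy shifts by +1.4 kcal/mol, the cyclopentyl member's by +0.3 kcal/mol; with its sign, the difference is +5.5 kcal/mol before and +4.4 kcal/mol after the change, 1.1 kcal/mol apart.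

In this class, where 387 pairs of 306 reactions are counted, this change of level shifts a reaction energy by 0.3 kcal/mol and the difference within a pair by 0.3 kcal/mol, median sizes; in eight pairs out of ten the difference changes by at most 0.6 kcal/mol; ranking is possible at M06-2X/def2-TZVP for 272 pairs: at ωB97M-V/def2-TZVP the ranking comes out the same in 255, opposite in none, too close to call in 17; this pair is part of that count.

Given a further pair from this class, the difference at M06-2X/def2-TZVP serves as the estimate at ωB97M-V/def2-TZVP, to within 0.6 kcal/mol eight times out of ten; of the 272 ranked pairs the ranking survives in 255; here the difference is no steadier than a single reaction energy, whose median shift is 0.3 kcal/mol against 0.3 kcal/mol; whether either level is right in itself, these counts do not say.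

The rule, applied to this pair, misses by 1.1 kcal/mol, outside the 0.6 kcal/mol allowed; at M06-2X/def2-TZVP as at ωB97M-V/def2-TZVP, the lower reaction energy belongs to the 3-cyanophenyl member.

How often such an estimate holds was counted on some computed cases of the class; for further cases it may hold less often.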